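`COC(=O)[C:11]1=[C:9](C(C)=O)[C@H:1]2[CH:8]=[CH:7][C@@H:4]1[CH2:5][CH2:6]2`

Notes to self, groups first: the methyl ester group sits on C11 and the acetyl group on C9, the two ends of one double bond, in `COC(=O)[C:11]1=[C:9](C(C)=O)[C@H:1]2[CH:8]=[CH:7][C@@H:4]1[CH2:5][CH2:6]2>>COC(=O)[c:11]1[c:9](C(C)=O)[cH:1][cH:8][cH:7][cH:4]1.[CH2:5]=[CH2:6]`. As drawn, from left to right, this step is a retro-Diels-Alder loss of an alkene from a bicyclooctadiene to an arene.

C1 and C4 are the two bridgeheads of the reactant, and each bears one hydrogen. C1 is bonded to C9, C8 and C6; C4 is bonded to C11, C7 and C5. Three bridges run between them: the substituted alkene bridge through C9 and C11, the alkene bridge through C8 and C7, where each carbon bears one hydrogen, and the saturated bridge of the methylene carbons C6 and C5. The acetyl group therefore stands next to C1 and the ester group next to C4. The bridge through C7 and C8 and the saturated bridge carry neither group.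

Two bonds break: C1-C6 and C4-C5. Each is a single bond from a bridgehead to a methylene carbon. C5-C6 rises to a double bond, and the two methylene carbons leave as ethylene, `C=C`. The other product, `COC(=O)[c:11]1[cH:4][cH:7][cH:8][cH:1][c:9]1C(C)=O`, has a six-membered arene ring of C1, C9, C11, C4, C7 and C8, with the ester group on C11, the acetyl group on C9 and one hydrogen on each of the other four ring carbons. In that ring C1-C9, C1-C8, C11-C4 and C4-C7 gain double-bond character, and C9-C11 and C7-C8, drawn double in the reactant, become ring bonds of the arene.

On geometries from B3LYP-D3(BJ)/def2-SVP throughout: electronic energies in the gas phase, with barriers from the reactant at its lowest located minimum. +3.3 kcal/mol: by so much this step's barrier moves from M06-2X/def2-TZVP, 32.0 kcal/mol, to ωB97M-V/def2-TZVP, 35.3 kcal/mol. That move has a median of +3.2 kcal/mol in its class (112 steps computed alike) and runs from +2.9 kcal/mol to +3.5 kcal/mol in eight of ten: this step lies inside that span. For a next step of this class computed alike: add the class's median to the barrier at M06-2X/def2-TZVP and allow for 0.3 kcal/mol: in eight of ten or more of these steps the sum lay that near the barrier at ωB97M-V/def2-TZVP. This step's own sum, 35.2 kcal/mol, misses its barrier at ωB97M-V/def2-TZVP by 0.1 kcal/mol: within the allowance; taken as it is, the barrier at M06-2X/def2-TZVP misses that at ωB97M-V/def2-TZVP by 3.3 kcal/mol; this step is one of the 112 steps counted.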